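Read from the structures in `Fc1ccccc1[C@@H:4]([C:7]#[CH:9])[O:6][CH:1]=[CH2:5]>>Fc1ccccc1[CH:4]=[C:7]=[CH:9][CH2:5][CH:1]=[O:6]`, the carbon C4 carries four groups: a hydrogen, an ortho-fluorophenyl ring, the oxygen O6 and the alkyne carbon C7. The alkyne is terminal, with C7 triply bonded to C9 and one hydrogen on C9. O6 links C4 to C1, making the reactant a vinyl ether; C1 bears one hydrogen and is doubly bonded to the methylene carbon C5. The fluorine stands on the ring carbon next to the one bonded to C4. The one stereocentre of the reactant is C4. The step drawn here, read from left to right, is a propargyl Claisen-type [3,3]-sigmatropic rearrangement to an allene. At the saddle point the reacting atoms C4, O6, C1, C5, C9 and C7 form a ring of six atoms. The aryl ring and its fluorine stand outside that ring, attached at C4, and the hydrogens stay on the carbons that bear them. One bond forms: C5-C9, joining the methylene end of the vinyl group to the hydrogen-bearing end of the alkyne. One bond breaks: O6-C4, the carbon-oxygen bond at the substituted carbon. At the oxygen end, C1-O6 rises to a double bond and C5-C1 drops to a single bond. At the alkyne end, C4-C7 rises to a double bond and C7-C9 drops to a double bond. What is new in `[O:6]=[CH:1][CH2:5][CH:9]=[C:7]=[CH:4]c1ccccc1F` is an aldehyde at C1 and an allene running from C4 through C7 to C9, with the aryl ring and one hydrogen on C4, one hydrogen on C9, and the methylene carbon C5 linking C9 to the aldehyde carbon. Electronic energies in the gas phase, barriers from the reactant at its lowest located minimum; both levels on geometries from B3LYP-D3(BJ)/def2-SVP. 25.6 kcal/mol at B3LYP/def2-SVP, 24.4 kcal/mol at B3LYP-D3(BJ)/def2-SVP: this step's barrier moves by -1.2 kcal/mol between the two. Of its class 112 steps are computed alike: for them that move has a median of -2.3 kcal/mol, and eight of ten lie between -3.9 kcal/mol and -1.1 kcal/mol: this step lies inside that span. The barrier at B3LYP/def2-SVP with the class's median added came within 1.6 kcal/mol of the barrier at B3LYP-D3(BJ)/def2-SVP in eight of ten or more of these steps: allow for as much on a next step of the class. Tried on this step: 23.3 kcal/mol expected, 24.4 kcal/mol found at B3LYP-D3(BJ)/def2-SVP: off by 1.1 kcal/mol, inside the allowance.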